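The problem as it is set: acetonitrile and a primary alcohol, propanol, react in a single step, `[CH3:9][C:1]#[N:7].C[CH2:3][CH2:2][OH:5]>>[O:5]=[CH2:2].C[CH3:3].[NH:7]=[C:1]=[CH2:9]`, to give three products. How high is the barrier, and which of the two new bonds to hydrogen, C3-H9 or H5-N7, is further along at the transition state? The convention for the answer: the level is B3LYP-D3/TZVP in the gas phase and the energies are given in electronic energy, unless something else is named; a barrier is counted from the separate reactants, each as the data set optimised it on its own. The energies are the RGD1 data set's own, at B3LYP-D3/TZVP; the set assigned the saddle point to this reaction with a trained classifier and reports no path followed from it at a DFT level; bond orders and charges are ours, at B3LYP-D3(BJ)/def2-SVP on the data set's geometries.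

Which bonds change? In the reactants H9 sits on the methyl carbon C9 of `[CH3:9][C:1]#[N:7]`, and H5 sits on the oxygen O5 of `C[CH2:3][CH2:2][OH:5]`. In the products the former H9 is bonded to C3 in `C[CH3:3]`, and the former H5 is bonded to N7 in `[CH2:9]=[C:1]=[NH:7]`. So C9-H9 breaks and C3-H9 forms, O5-H5 breaks and H5-N7 forms, and C2-C3 breaks, which cuts the alcohol into two molecules. In the drawn structures C2-O5 rises to a double bond in `C=O`, C1-C9 rises to a double bond, and C1-N7 drops from a triple to a double bond.

What kind of transition state is this? The reacting atoms O5, H5, N7, C1, C9, H9, C3 and C2 close a ring of eight atoms, with both hydrogens inside it.

What would one expect for the height? The forecaster reasoned that a ring of this size should align its atoms poorly. It reasoned that C2-C3 joins two ordinary aliphatic carbons, so its cleavage should get no help from polarisation; that premise is probably mistaken, since C2 bears the hydroxyl oxygen, whose lone pair can assist the cleavage. The forecaster thought that the methyl hydrogen is a weak acid and the nitrile nitrogen a weak base, so the hydrogen transfers should give little assistance. It also judged that the products would not be especially stabilised. A barrier above that of typical hydrogen transfers in a ring was therefore expected.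

The calculation gives a barrier of 84.6 kcal/mol in electronic energy at B3LYP-D3/TZVP in the gas phase (above the separate reactants, each as the data set optimised it on its own). On the height: the blind forecast of 85.0 kcal/mol for the barrier in electronic energy at B3LYP-D3/TZVP in the gas phase (above the separate reactants, each as the data set optimised it on its own) came out 0.4 kcal/mol too high, which counts as a hit. For the balance between the two sides the calculation gives a reaction energy of 39.2 kcal/mol in electronic energy at B3LYP-D3/TZVP in the gas phase (between the molecules of the two sides, each as the data set optimised it on its own). The way back has a 45.4 kcal/mol reverse barrier in electronic energy at B3LYP-D3/TZVP in the gas phase (above the separate products, each as the data set optimised it on its own).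

What should the geometry look like? The forecaster expected the carbon-carbon cleavage to be late, with C2-C3 strongly stretched. It expected the new bond from C3 to H9 to be still long, with H9 about equally distant from C9 and C3.

The saddle point shows C2-C3 measuring 2.23 Å at the transition state. On this distance: the forecast of 2.20 Å for C2-C3 came out 0.03 Å too short, which counts as a hit. The hydrogen between the carbons is found with C3-H9 measuring 1.27 Å and C9-H9 measuring 1.68 Å. H9 thus lies closer to C3 than to C9, against the guess of about equal distances. On the new carbon-hydrogen distance: the forecast of 1.45 Å for C3-H9 came out 0.18 Å too long. The other hydrogen is found with O5-H5 measuring 1.05 Å and H5-N7 measuring 1.59 Å.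

How far has each new bond come? A word on the measure: bond orders are Wiberg bond orders in the IAO basis and charges are IAO charges, at B3LYP-D3(BJ)/def2-SVP on the data set's geometries. On the two new bonds: the bond order of C3-H9 at the transition state, 0.57, is larger than that of H5-N7, 0.20. As shares of the change between the two sides: C3-H9 has made 59% of its change in bond order at the transition state, and H5-N7 has made 23% of its change in bond order.

The answer: a barrier of 84.6 kcal/mol in electronic energy at B3LYP-D3/TZVP in the gas phase (above the separate reactants, each as the data set optimised it on its own); C3-H9 further along than H5-N7 at the transition state.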